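`CCC[C:3](=[O:9])[CH:1]=[C:2]=[O:10].C[C:7](C(F)(F)F)=[O:4]`

Let us put the bonds on the board. Two bonds form: O9-C7 and C2-O4. O9 is the carbonyl oxygen on C3, and C2 is the central carbon of the ketene unit in `CCC[C:3](=[O:9])[CH:1]=[C:2]=[O:10]`. C7 and O4 are the carbonyl carbon and the carbonyl oxygen of the ketone `C[C:7](=[O:4])C(F)(F)F`. Nothing breaks outright as drawn. C3-C1 rises to a double bond. O9-C3 drops to a single bond, C1-C2 drops to a single bond, and C7-O4 drops to a single bond. The whole step on one line is `CCC[C:3](=[O:9])[CH:1]=[C:2]=[O:10].C[C:7](C(F)(F)F)=[O:4]>>CCC[C:3]1=[CH:1][C:2](=[O:10])[O:4][C@:7](C)(C(F)(F)F)[O:9]1`. The ring we draw in the product `CCCC1=CC(=O)O[C@](C)(C(F)(F)F)O1` is six-membered.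

Now the one change. We take this reaction and swap the propyl group on C3 for a 4-chlorophenyl group, which gives `[O:10]=[C:2]=[CH:1][C:3](=[O:9])c1ccc(Cl)cc1` as the partner of the same ketone. Everything else on the board stays as it is. The group sits directly on C3. That atom takes on no new bond, yet C3-C1 and O9-C3 both change order there, and its neighbour O9 is one end of a forming bond. C2 sits two bonds away from C3 along the chain.

What does the swap do to the barrier? What does it do at O9-C7, the forming bond beside the group, and what at C2-O4, two bonds along? Does the place where the step ends move?

For the energies, energies are given in electronic energy at ωB97M-V/def2-TZVP//B3LYP-D3(BJ)/def2-SVP in the gas phase, unless something else is named, and a barrier is counted from the separated molecules. With the two groups on C3, going from the 4-chlorophenyl member to the propyl member lowers the barrier in electronic energy above the separated molecules at ωB97M-V/def2-TZVP//B3LYP-D3(BJ)/def2-SVP in the gas phase by 1.4 kcal/mol, from 3.6 kcal/mol to 2.2 kcal/mol.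

Now we go to each transition state, and here the bond orders are of Wiberg's kind, in the IAO basis and the charges are IAO charges, at B3LYP-D3(BJ)/def2-SVP. The group stands beside O9. The bond to ask about next is O9-C7, with C2-O4 as its partner. Which of the pair has come further in each member? Take the propyl member: at the transition state of the propyl member, O9-C7 and C2-O4 are about equally far along. Then the 4-chlorophenyl member: at the transition state of the 4-chlorophenyl member, C2-O4 and O9-C7 are about equally far along.

Where on the path does the saddle point lie? In the calculation, the transition state is early in both members.

And the charges on O9, C2, C7 and O4, and the evenness of the bond changes? The two members are about the same in the mean share of their change in bond order that the two forming bonds have made, the charge on O9, the charge on C2, the charge on C7, the charge on O4 and the synchronicity, all at the transition state.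

Where does each member end up once the ring has closed? The reaction energy in electronic energy between the separate, relaxed molecules of the two sides at ωB97M-V/def2-TZVP//B3LYP-D3(BJ)/def2-SVP in the gas phase for the 4-chlorophenyl member, -30.4 kcal/mol, is higher than that for the propyl member, -31.8 kcal/mol.

Back to the barrier of each member, now from the geometry calculation: the barrier in electronic energy above the separated molecules at B3LYP-D3(BJ)/def2-SVP in the gas phase for the propyl member, -4.2 kcal/mol, is lower than that for the 4-chlorophenyl member, -2.6 kcal/mol.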